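Before trusting any number, look at what is drawn: `c1cc(ccc1C([C:7]([C@@H](O)c1c(F)cccc1)=[CH2:9])=O)OC.C[CH:8]C>>c1c([C@H](O)[C:7]([CH2:9][CH:8](C)C)C(=O)c2ccc(cc2)OC)c(F)ccc1`. What sits on the reacting atoms? C9 carries two hydrogens and its double bond to C7. C7 carries two groups: a carbonyl group joined to a methoxy-substituted benzene ring, and a carbon bearing a hydroxyl group and a fluorine-substituted benzene ring. C8, the radical carbon of the isopropyl radical, carries two methyl groups and one hydrogen.

What happens here is an addition of a carbon radical at the unsubstituted end of an alkene that bears a carbonyl group.

What has to change? One bond forms, C9-C8. C9-C7 becomes a single bond, and in the product as drawn C7 is the radical carbon. The drawing settles nothing beyond that. How long is the forming bond at the saddle point, and how much has the alkene bond stretched there? Can the groups on C7 alone tell us how high the barrier is? Those questions need a calculation.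

The computed structure has C9-C8 of length 2.36 Å at the transition state, with C9-C7 of length 1.35 Å at the saddle point. What is the proper comparison for the alkene bond? The reactant has C9-C7 at 1.33 Å in the path's first minimum. And the product? Its geometry has C9-C7 at 1.49 Å at the product end of the path, with C9-C8 of length 1.55 Å in the path's last minimum.

Geometry gives no energy, and a sceptic asks what each energy means. For the energies here, barriers count from the partners' complex, in gas-phase electronic energy. Behind energies and structures stands OrbMol v2, which is a neural network potential. How high is the step, then? The calculation shows a 2.5 kcal/mol barrier. And where does the step finish? The answer is a reaction energy that comes to -29.1 kcal/mol from the first minimum to the last. One arrangement and conformer of the partners was followed, and a lower one may exist. The potential mimics ωB97M-V in def2-TZVPD.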